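`FC(F)(F)[C:5](=[CH2:7])[N-:6][N+:1]#[C:3]C1CCC1`

The open chain carries a trifluoromethyl group on C5 and a cyclobutyl group on C3, while C7 is a methylene end attached to C5. N6, bonded to C5, bears a formal negative charge, and N1, bonded to C3, bears a formal positive charge. The reaction as drawn is `FC(F)(F)[C:5](=[CH2:7])[N-:6][N+:1]#[C:3]C1CCC1>>FC(F)(F)[C:5]1=[N:6][N:1]=[C:3](C2CCC2)[CH2:7]1`. The chain runs from C7 through C5, N6 and N1 to C3, and its two ends are the atoms that meet. The step drawn here, read from left to right, is a 1,5-electrocyclisation of an N-vinyl nitrile imine. C3-C7 is the new bond, and it closes the ring. Around that ring, C5-C7 drops to a single bond and N6-C5 rises to a double bond. C3-N1 is drawn as a triple bond on the left and as a double bond on the right. The product is a five-membered ring with two adjacent nitrogens and carries no formal charges.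

How high is the barrier to this closure, and where does the product lie relative to the reactant? How far do these numbers differ from level to level while the structures stay as they are? The saddle point and the minima on both sides were optimised at B3LYP-D3(BJ)/def2-SVP, and every other level here is a single point on those structures. Unless something else is named, an energy here is an electronic energy at B3LYP-D3(BJ)/def2-SVP in the gas phase and a barrier is counted from the reactant at its lowest located minimum. For the formation of C3-C7, the calculation finds a barrier that comes to 20.2 kcal/mol above the reactant at its lowest located minimum, in electronic energy at B3LYP-D3(BJ)/def2-SVP in the gas phase. Across the whole step stands a reaction energy that comes to -35.0 kcal/mol between the reactant and the product, each at its lowest located minimum, in electronic energy at B3LYP-D3(BJ)/def2-SVP in the gas phase.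

Two other levels remain, taken one at a time. In the calculation, the first of them brings a barrier that comes to 19.0 kcal/mol above the reactant at its lowest located minimum, in electronic energy at B3LYP/6-31G(d)//B3LYP-D3(BJ)/def2-SVP in the gas phase. Beside it stands a reaction energy that comes to -38.1 kcal/mol between the reactant and the product, each at its lowest located minimum, in electronic energy at B3LYP/6-31G(d)//B3LYP-D3(BJ)/def2-SVP in the gas phase. Going from B3LYP-D3(BJ)/def2-SVP to B3LYP/6-31G(d)//B3LYP-D3(BJ)/def2-SVP, in electronic energy in the gas phase, lowers the barrier, counted from the reactant at its lowest located minimum, by 1.2 kcal/mol. The second single point yields a barrier that comes to 19.5 kcal/mol above the reactant at its lowest located minimum, in electronic energy at PBE0-D3(BJ)/def2-SVP//B3LYP-D3(BJ)/def2-SVP in the gas phase. For the whole step it has a reaction energy that comes to -40.5 kcal/mol between the reactant and the product, each at its lowest located minimum, in electronic energy at PBE0-D3(BJ)/def2-SVP//B3LYP-D3(BJ)/def2-SVP in the gas phase. Going from B3LYP-D3(BJ)/def2-SVP to PBE0-D3(BJ)/def2-SVP//B3LYP-D3(BJ)/def2-SVP, in electronic energy in the gas phase, moves the barrier, counted from the reactant at its lowest located minimum, by 0.7 kcal/mol: the two values count as about the same.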